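`C[SiH:6](C)[CH2:2]/[CH:4]=[CH:5]/c1cccc(Cl)c1>>C[SiH:6](C)[C@@H:5](c1cccc(Cl)c1)[CH:4]=[CH2:2]`

`CC(C)C/[CH:5]=[CH:4]/[CH2:2][SiH:6](C)C>>CC(C)C[C@H:5]([CH:4]=[CH2:2])[SiH:6](C)C`

As drawn, from left to right, either reaction is a 1,3-silyl shift of an allylsilane.

The single change between the two structures is the group on C5: a 3-chlorophenyl group in the 3-chlorophenyl member, an isobutyl group in the isobutyl member. In either reactant, Si6 carries two methyl groups and one hydrogen and is bonded to the methylene carbon C2; C2 is bonded to C4, and C4 is joined to C5 by a double bond. In the 3-chlorophenyl member, C5 is bonded directly to a carbon of the benzene ring, with the chlorine meta to that carbon. In the isobutyl member, C5 is bonded to a methylene carbon, and that carbon to a carbon bearing two methyl groups. In both reactions the Si6-C5 bond forms and the Si6-C2 bond breaks. C4-C5 drops to a single bond, and C2-C4 rises to a double bond. The changed group therefore sits directly on an atom that gains a bond, and two atoms along the chain from C2, the atom that loses one. Each product is a silane in which C5 carries Si6, a vinyl group made up of C4 and C2, one hydrogen and the changed group, and each is drawn as a single stereoisomer at C5.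

All barriers here are electronic energies in the gas phase; no structure is optimised anew for either level: the geometries are those of B3LYP-D3(BJ)/def2-SVP; which barrier is the lower is said only for gaps over 1.0 kcal/mol; a barrier means, for both members, the height above the reactant at its lowest located minimum. The 3-chlorophenyl member's barrier stands at 47.6 kcal/mol and the isobutyl member's at 51.3 kcal/mol at B3LYP-D3(BJ)/def2-SVP: the two lie 3.7 kcal/mol apart, and the 3-chlorophenyl member has the lower barrier. The 3-chlorophenyl member comes to a barrier of 46.5 kcal/mol at B3LYP-D3(BJ)/def2-TZVP, the isobutyl member to one of 50.0 kcal/mol; the gap is 3.5 kcal/mol, and the lower barrier is the 3-chlorophenyl member's. Between B3LYP-D3(BJ)/def2-SVP and B3LYP-D3(BJ)/def2-TZVP the two barriers move by -1.1 kcal/mol (the 3-chlorophenyl member) and -1.3 kcal/mol (the isobutyl member); with its sign, as the isobutyl member's barrier less the 3-chlorophenyl member's, the gap reads +3.7 kcal/mol and then +3.5 kcal/mol: a move of 0.2 kcal/mol. Across 245 counted pairs of 186 reactions in this class, 1.3 kcal/mol is the median size of a barrier's move and 0.1 kcal/mol that of a gap's; eight of ten gaps move by 0.4 kcal/mol or less; the order that is called at B3LYP-D3(BJ)/def2-SVP, in 158 pairs, stands at B3LYP-D3(BJ)/def2-TZVP in 149, is turned round in none and is too close to call in 9; this pair is among those counted. With a further pair of the class in view, carry the gap over from B3LYP-D3(BJ)/def2-SVP to B3LYP-D3(BJ)/def2-TZVP unchanged and allow 0.4 kcal/mol, which covers eight cases of ten; against a gap's 0.1 kcal/mol, a barrier's own median move is 1.3 kcal/mol: twice as much or more; how true either level is lies outside these numbers. With 0.2 kcal/mol, the move of this pair's gap lies within the 0.4 kcal/mol that eight of ten keep; and the order stands: the lower barrier is the 3-chlorophenyl member's at B3LYP-D3(BJ)/def2-SVP and at B3LYP-D3(BJ)/def2-TZVP.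

How often such an estimate holds was counted on some computed cases of the class; for further cases it may hold less often.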